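`CC[S@@:4](=O)c1ncco1.C[C:8](=[O:3])[O:7][OH:5]`

Student: Which bonds change in this step, and how do I follow them along the path?

Tutor: Start with the bonds: S4-O5 and H5-O3 have to form, and O5-H5 and O5-O7 have to break, in the reaction `CC[S@@:4](=O)c1ncco1.C[C:8](=[O:3])[O:7][OH:5]>>CC[S@@:4](=O)(c1ncco1)=[O:5].C[C:8]([OH:3])=[O:7]`. The step drawn here, read from left to right, is an oxidation of a sulfoxide to a sulfone by a peracid.

Let us read the two sides slowly. On the left, S4 carries an ethyl group, one oxygen and a carbon of a five-membered ring that holds one nitrogen and one oxygen. In the other molecule, C8 is bonded to a methyl group, to O3 by a double bond and to O7 by a single bond; O7 is tied to O5, and O5 holds H5. On the right, S4 carries O5 as a second oxygen, and the former H5 sits on O3. Keep your eye on O5: it is bonded to O7 and H5 on the left, and to S4 alone on the right. C8-O3 drops to a single bond, and O7-C8 rises to a double bond. The ring and the ethyl group stand as drawn on both sides, and so does the methyl group on C8.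

To walk along the path we need a convention: what follows is electronic energy at B3LYP-D3(BJ)/def2-SVP in the gas phase wherever nothing else is named, with each barrier counted from the complex of the two partners. Bond orders are Wiberg bond orders in the IAO basis and charges are IAO charges.

Where does the transition state lie on this path? The transition state lies at 46% of the stretch of the path in which the bonds change. Look at O5 and H5: at 46% of the stretch of the path in which the bonds change the electronic energy at B3LYP-D3(BJ)/def2-SVP in the gas phase is 17.0 kcal/mol above the complex of the two partners, with S4-O5 at 2.06 Å (bond order 0.37), H5-O3 at 1.62 Å (0.16), O5-H5 at 1.02 Å (0.70), O5-O7 at 1.83 Å (0.49).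

How high is the barrier? The climb comes out as a 17.0 kcal/mol barrier in electronic energy above the complex of the two partners at B3LYP-D3(BJ)/def2-SVP in the gas phase. Set beside it, the calculation has a 25.9 kcal/mol barrier in electronic energy above the complex of the two partners at ωB97M-V/def2-TZVP//B3LYP-D3(BJ)/def2-SVP in the gas phase.

Which of O5-O7 and S4-O5 is further along at the transition state? O5-O7 is further along than S4-O5 at the transition state. And how far have the bond changes come on average? Judged by how far the bond changes have come at the transition state, 27% on average (under 40% early, over 60% late), the transition state is early; the per cent of the stretch says where it lies on the way, which is another measure.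

Do the bonds change together or one after the other? Along the path O5-O7 changes before S4-O5, and along the path O5-O7 changes before H5-O3. Of the two bonds around H5, along the path H5-O3 and O5-H5 change together. The path has a single stage.

For the next point, look at H5, O3 and S4: at 98% of the stretch of the path in which the bonds change the electronic energy at B3LYP-D3(BJ)/def2-SVP in the gas phase is 24.1 kcal/mol below the complex of the two partners, with S4-O5 at 1.64 Å (bond order 0.99), H5-O3 at 1.00 Å (0.69), O5-H5 at 1.60 Å (0.16), O5-O7 at 2.26 Å (0.04). At 98% of that stretch the path is not yet at its end: the energy there lies 36.4 kcal/mol above the minimum at the product end of the path. The step has a -60.5 kcal/mol reaction energy in electronic energy between the minima at the two ends of the path at B3LYP-D3(BJ)/def2-SVP in the gas phase. A basis as small as def2-SVP describes oxidised sulfur poorly. For steps of this kind the more reliable ωB97M-V/def2-TZVP puts the reaction energy about 14 kcal/mol lower than B3LYP-D3(BJ)/def2-SVP does, which would make it about -74 kcal/mol for this step.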